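Drawn as `C1CC12[CH:7]=[CH:5][CH:3]=[CH:4]2.C[C:1](c1ccco1)=[S:2]>>C[C@@:1]1(c2ccco2)[C@@H:7]2C3(CC3)[C@@H:4]([CH:3]=[CH:5]2)[S:2]1`, the step joins two molecules. C1 carries a methyl group and a furan ring and is double-bonded to S2. In the other partner, C7 and C4 are the two outer carbons of the diene unit of a five-membered ring, and each is bonded to the spiro carbon, which also belongs to a cyclopropane ring. Two bonds form: C7-C1 closes at the carbon of the thiocarbonyl group, and C4-S2 closes at its sulfur. C1-S2 drops to a single bond, C7-C5 and C3-C4 each drop to a single bond, and C5-C3 rises to a double bond. As drawn, from left to right, this step is a hetero-Diels-Alder reaction of a diene with a thiocarbonyl compound. At the transition state the reacting atoms form a ring of six atoms, and the shape is exo.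

How high is the barrier of this step? Which number deserves that name, when one saddle point can be quoted in several kinds of energy and from two starting points? Here the level is ωB97M-V/def2-TZVP//B3LYP-D3(BJ)/def2-SVP in the gas phase, energies are told in electronic energy and a barrier is measured from the separated molecules, save where something else is named. The first number for the saddle point is a 10.6 kcal/mol barrier in electronic energy above the separated molecules at ωB97M-V/def2-TZVP//B3LYP-D3(BJ)/def2-SVP in the gas phase. Zero-point vibration comes in next, with an 11.8 kcal/mol barrier in electronic energy with zero-point energy above the separated molecules at ωB97M-V/def2-TZVP//B3LYP-D3(BJ)/def2-SVP in the gas phase. The enthalpy of activation is the difference in enthalpy between the transition state and the starting point, with the zero-point and thermal energies of both included. For this step the calculation finds an 11.2 kcal/mol barrier in enthalpy above the separated molecules at ωB97M-V/def2-TZVP//B3LYP-D3(BJ)/def2-SVP in the gas phase. Free energy is the next kind, and the saddle point stands at a 25.4 kcal/mol barrier in free energy (harmonic, 1 atm) above the separated molecules at ωB97M-V/def2-TZVP//B3LYP-D3(BJ)/def2-SVP in the gas phase. The treatment of the low modes is a further choice, and with it the computed value is a 25.8 kcal/mol barrier in free energy (low modes after Grimme, 1 atm) above the separated molecules at ωB97M-V/def2-TZVP//B3LYP-D3(BJ)/def2-SVP in the gas phase. The standard state is another choice. The harmonic treatment then has a 23.5 kcal/mol barrier in free energy (harmonic, 1 M) above the separated molecules at ωB97M-V/def2-TZVP//B3LYP-D3(BJ)/def2-SVP in the gas phase. The treatment of the low modes then has a 23.9 kcal/mol barrier in free energy (low modes after Grimme, 1 M) above the separated molecules at ωB97M-V/def2-TZVP//B3LYP-D3(BJ)/def2-SVP in the gas phase.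

All of these count from the separated molecules. The two partners also form a complex, and this minimum stands at the reactant end of the path. The step has, from that complex, a 16.9 kcal/mol barrier in electronic energy above the complex of the two partners at ωB97M-V/def2-TZVP//B3LYP-D3(BJ)/def2-SVP in the gas phase. The same zero carries a 19.3 kcal/mol barrier in free energy (low modes after Grimme, 1 atm) above the complex of the two partners at ωB97M-V/def2-TZVP//B3LYP-D3(BJ)/def2-SVP in the gas phase. Counted from the complex of the two partners the barrier in electronic energy at B3LYP-D3(BJ)/def2-SVP in the gas phase is 8.6 kcal/mol higher than counted from the separated molecules. Keep basis-set superposition in mind: with a double-zeta basis, partners that sit close use each other's basis functions, so the complex and the saddle point both come out a few kcal/mol too low relative to the separated molecules.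

Where does the step lead? The step shows a reaction energy of -16.3 kcal/mol in electronic energy between the minima at the two ends of the path at ωB97M-V/def2-TZVP//B3LYP-D3(BJ)/def2-SVP in the gas phase. The calculation gives a reaction energy of -8.5 kcal/mol in electronic energy between the minima at the two ends of the path at B3LYP-D3(BJ)/def2-SVP in the gas phase.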